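Let us put the step on the board and read it as drawn: `[CH:6]#[N+:3][CH2-:5].C1CO[CH:8]=[CH:1]C1>>C1CO[C@@H:8]2[CH:6]=[N:3][CH2:5][C@@H:1]2C1`. In the smaller partner, C6 carries one hydrogen and a triple bond to N3, which bears the formal positive charge. Next to N3 stands C5, a methylene end with the formal negative charge. The other partner is a six-membered ring holding one oxygen. Its double bond joins C8, which carries that ring oxygen, to C1, which is attached to a ring methylene. The step drawn here, read from left to right, is a 1,3-dipolar cycloaddition of a nitrile ylide to an alkene. We need C6-C8 and C5-C1 to form, while C8-C1 drops to a single bond and C6-N3 drops to a double bond. The product has a five-membered ring fused to the six-membered one.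

What would somebody expect with only this drawing in hand? The forecaster reasoned, probably mistakenly, that C5 is the nucleophilic end of the dipole; in a nitrile ylide that end is usually the nitrile carbon, here C6. It reasoned that the ring oxygen pushes electron density onto C1. On those premises, the forecaster judged this pairing of C5 with C1 to be the less favourable match. It also expected some cost from distorting the ring. The forecaster argued that the unsubstituted dipole should be reactive toward any alkene. For the overall energy, the forecaster reasoned that two pi bonds give way to two strong sigma bonds and that the separated charges of the dipole are neutralised. It expected the ring fusion to take away a small part of that gain.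

Now, how high is the climb, and what do we call the barrier? We settle the convention first: unless something else is named, an energy here is an electronic energy at ωB97M-V/def2-TZVP on geometries from B3LYP-D3(BJ)/def2-SVP in the gas phase and a barrier is counted from the separated molecules. Our reference value is a 13.5 kcal/mol barrier at ωB97M-V/def2-TZVP//B3LYP-D3(BJ)/def2-SVP in the gas phase, in electronic energy, above the separated molecules. The blind forecast of 9.0 kcal/mol for the barrier in electronic energy above the separated molecules at ωB97M-V/def2-TZVP//B3LYP-D3(BJ)/def2-SVP in the gas phase came out 4.5 kcal/mol too low.

Where do we start counting? The two partners also form a complex, and from there we write a 16.7 kcal/mol barrier at ωB97M-V/def2-TZVP//B3LYP-D3(BJ)/def2-SVP in the gas phase, in electronic energy, above the complex of the two partners. Let us compare the two zeros on the level that made the geometries. Counted from the complex of the two partners the barrier in electronic energy at B3LYP-D3(BJ)/def2-SVP in the gas phase is 4.7 kcal/mol higher than counted from the separated molecules. The depth of the complex is no sharp number here: in a double-zeta basis close partners borrow each other's basis functions, and that lowers both the complex and the transition state by a few kcal/mol against the separated molecules.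

Next we hold the structures still and change only the method. Level after level on the same structures (the saddle point and the minima on both sides, from B3LYP-D3(BJ)/def2-SVP), the barrier in electronic energy above the separated molecules in the gas phase reads 10.6 kcal/mol at B3LYP-D3(BJ)/def2-SVP, 15.3 kcal/mol at B3LYP/6-31G(d), 8.8 kcal/mol at B3LYP-D3(BJ)/6-31G(d), 10.8 kcal/mol at PBE0-D3(BJ)/def2-TZVP and 13.5 kcal/mol at ωB97M-V/def2-TZVP. We take the shifts one at a time. From B3LYP-D3(BJ)/def2-SVP to B3LYP/6-31G(d)//B3LYP-D3(BJ)/def2-SVP the barrier, counted from the separated molecules, rises by 4.7 kcal/mol; both barriers are in electronic energy in the gas phase. Then, from B3LYP-D3(BJ)/def2-SVP to B3LYP-D3(BJ)/6-31G(d)//B3LYP-D3(BJ)/def2-SVP the barrier, counted from the separated molecules, falls by 1.8 kcal/mol; both barriers are in electronic energy in the gas phase. Finally, from B3LYP-D3(BJ)/def2-SVP to PBE0-D3(BJ)/def2-TZVP//B3LYP-D3(BJ)/def2-SVP the barrier, counted from the separated molecules, moves by 0.2 kcal/mol: the two values count as about the same; both barriers are in electronic energy in the gas phase.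

Where does the step lead? The board now shows a reaction energy of -70.8 kcal/mol at ωB97M-V/def2-TZVP//B3LYP-D3(BJ)/def2-SVP in the gas phase, in electronic energy, between the separate, relaxed molecules of the two sides. The blind forecast of -52.0 kcal/mol for the reaction energy in electronic energy between the separate, relaxed molecules of the two sides at ωB97M-V/def2-TZVP//B3LYP-D3(BJ)/def2-SVP in the gas phase came out 18.8 kcal/mol too high. We add a reaction energy of -67.7 kcal/mol at ωB97M-V/def2-TZVP//B3LYP-D3(BJ)/def2-SVP in the gas phase, in electronic energy, between the minima at the two ends of the path. Beside it we write a reaction energy of -59.5 kcal/mol at B3LYP-D3(BJ)/def2-SVP in the gas phase, in electronic energy, between the minima at the two ends of the path.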